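The forecaster's first thought on seeing the structures needs those structures in view. They are drawn here as one step: `[CH:6](/[C@@H]1C[C@H]2C[C@@H]1C=C2)=[N:4]\c1ccc(F)cc1.[C@H]1(CCC[N:7]1[C:11]1=[CH:5]COCC1)[C:3](=O)[OH:9]>>C1C/[N+:7](=[C:11]2/[C@@H:5]([C@H:6]([C@@H]3C[C@@H]4C=C[C@H]3C4)[NH:4]c3ccc(F)cc3)COCC2)[C@@H](C1)[C:3](=O)[O-:9]`. As drawn, the step is an addition of a proline enamine to an imine. In the substrate, N4 is double-bonded to C6, N4 carries the aryl ring with its fluorine, and C6 carries a bicyclic group. In the pyranone proline enamine, N7 is the ring nitrogen of the proline unit, C11 and C5 share the double bond of the oxygen-containing ring, and H9 sits on O9 of the acid group. In the product, C6-C5 is a new bond, N4-C6 and C11-C5 have become single bonds, the former H9 sits on N4, O9 belongs to a carboxylate, and N7 carries a positive formal charge and is double-bonded to C11.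

The forecaster reasoned that C5 should add to C6 while the acid hands H9 to N4. It reasoned that the imine should be attacked as it becomes protonated. The forecaster thought that the aryl group on N4 should lower the basicity of the imine somewhat. It argued that the nitrogen should remain a much better proton acceptor than a carbonyl oxygen. In the gas phase, only internal ion pairing would stabilise the developing charges. The forecaster concluded that the proton should have to keep close pace with carbon-carbon bond formation. H9 was expected to be clearly stretched from O9. The forecaster expected C6-C5 to be partly formed at the saddle point. It reasoned that the bicyclic group on C6 and the ring at C5 might keep the two carbons from coming closer. For the energy, the forecaster reasoned that the attraction between acid and imine should offset much of the intrinsic barrier. It assumed that the contact between two large partners should add to that binding. The saddle point was expected to lie only slightly above the separated reactants.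

The source of both geometries and energies is OrbMol v2 (a neural network potential). Throughout, barriers start from the separate molecules, in gas-phase electronic energy. For the step as drawn, the calculation shows a barrier of 9.5 kcal/mol. The blind forecast of 4.0 kcal/mol for the barrier came out 5.5 kcal/mol too low. The two sides of the equation differ by a -9.4 kcal/mol reaction energy, between the separate, relaxed molecules of both sides. The path began from a single initial conformer.

Now the bonds. For these, GFN2-xTB yielded the bond orders, of Wiberg's kind. At the acid, the optimised structures show an H9-O9 distance of 1.00 Å in the path's first minimum and an H9-O9 distance of 1.81 Å at the transition state. The guess of 1.25 Å for H9-O9 was 0.56 Å too short. The nitrogen side of the same proton shows N4-H9 measuring 1.03 Å at the saddle point and an N4-H9 distance of 1.01 Å at the product end of the path. The saddle point has H9-O9 with a bond order of 0.05 in the transition state and N4-H9 with a bond order of 0.84. Within the carboxyl group it has O9-C3 with a bond order of 1.47, and the imine unit carries N4-C6 with a bond order of 1.41. The enamine unit shows C11-C5 with a bond order of 1.39 and N7-C11 with a bond order of 1.37. The new carbon-carbon bond appears with C6-C5 with a bond order of 0.33. Its computed lengths are a C6-C5 distance of 1.57 Å at the end of the path and a C6-C5 distance of 2.26 Å in the transition structure. The forecast of 2.00 Å for C6-C5 proved 0.26 Å too short. The potential was fitted to ωB97M-V in def2-TZVPD. To match DFT on like steps, the energy of the saddle point was lowered by three tenths of a kcal/mol. Zero-point energy is missing from the electronic energies, and a hydrogen moves in this step.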